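Look at the board with me: `O=[N+]([O-])c1cccc([C@@H:4]2[CH:2]=[CH:3][CH2:9][C:1](=O)[O:8]2)c1>>O=[C:1]=[O:8].O=[N+]([O-])c1cccc(/[CH:4]=[CH:2]/[CH:3]=[CH2:9])c1`. The forecaster thought of a six-membered ring that would let go of two bonds at once. The step drawn here, read from left to right, is a retro-hetero-Diels-Alder loss of carbon dioxide from a 3,6-dihydro-2-pyranone to a diene.

Read the ring with me. C1 is the carbonyl carbon, bonded to O8 and to the methylene C9. From C9 the ring runs through C3 and C2, which share the double bond, to C4, and C4 closes back onto O8. C4 also carries the aryl ring with its nitro group.

Which bonds have to change? C9-C1 and C4-O8 break. C3-C2 drops to a single bond, while C9-C3 and C2-C4 each rise to a double bond, and O8-C1 rises to a double bond as well, in the departing carbon dioxide.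

What might set the two breaking bonds apart? The forecaster reasoned that the aryl ring on C4 would take up any charge or radical character developing there. The forecaster judged the carbon-oxygen bond to be the weaker of the two. It expected C4-O8 to break further for those reasons. It reasoned that the lack of a stabilising group on C9 would keep C9-C1 shorter.

And how would the transition state look? The forecaster pictured a central transition state with the diene only partly conjugated.

How high would the climb be? The forecaster reasoned that the driving force would come largely from entropy and from the stability of carbon dioxide, and it inferred the barrier from that.

Keep those expectations in mind while we go through the calculation one item at a time: the two lengths, then the shape of the saddle point, then the energy.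

Take the carbon-carbon bond. In the calculation the path takes it from C9-C1 measuring 1.52 Å at the reactant end of the path to C9-C1 measuring 1.74 Å at the transition state. The forecast of 2.05 Å for C9-C1 came out 0.31 Å too long.

What about the carbon-oxygen bond? Here the path runs from C4-O8 measuring 1.43 Å at the reactant end of the path to C4-O8 measuring 2.20 Å at the transition state. The forecast of 2.25 Å for C4-O8 came out 0.05 Å too long, which counts as a hit.

Lengths are one measure, and now you need a second. Charges are IAO charges and bond orders are Wiberg bond orders in the IAO basis, at B3LYP-D3(BJ)/def2-SVP. How far has each bond come? The two breaking bonds carry a bond order of 0.65 for C9-C1 at the transition state and a bond order of 0.26 for C4-O8. The three bonds bound for double bonds carry a bond order of 1.26 for C9-C3, a bond order of 1.39 for C2-C4 and a bond order of 1.49 for O8-C1. The old ring double bond carries a bond order of 1.48 for C3-C2. C9-C1 stands at 33% of its change in bond order, and C4-O8 stands at 72% of its change in bond order. On average the two breaking bonds stand at 52% of their change in bond order. The blind forecast that the transition state would be central holds: the saddle point is central.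

And how does the path get there? Along the path the bonds change in one stage, and along the path C4-O8 changes before C9-C1.

That leaves the energy. Energies are given in free energy (low modes after Grimme, 1 M) at ωB97M-V/def2-TZVP//B3LYP-D3(BJ)/def2-SVP in the gas phase, unless something else is named, and a barrier is counted from the reactant at its lowest located minimum. For the whole step, the separated products come with a reaction energy of -14.9 kcal/mol in free energy (low modes after Grimme, 1 M) between the separate, relaxed molecules of the two sides at ωB97M-V/def2-TZVP//B3LYP-D3(BJ)/def2-SVP in the gas phase. The climb to the saddle point comes out as a barrier of 37.5 kcal/mol in free energy (low modes after Grimme, 1 M) above the reactant at its lowest located minimum at ωB97M-V/def2-TZVP//B3LYP-D3(BJ)/def2-SVP in the gas phase. The blind forecast of 34.0 kcal/mol for the barrier in free energy (low modes after Grimme, 1 M) above the reactant at its lowest located minimum at ωB97M-V/def2-TZVP//B3LYP-D3(BJ)/def2-SVP in the gas phase came out 3.5 kcal/mol too low.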